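`C[N-:3][N+:4]#[C:8]C(F)(F)F.c1coc([CH:9]=[O:6])n1`

The bonds that have to be made and broken in this step, C8-O6 and N3-C9 among those made, are read from the labels of the reaction as drawn, `C[N-:3][N+:4]#[C:8]C(F)(F)F.c1coc([CH:9]=[O:6])n1>>C[N:3]1[N:4]=[C:8](C(F)(F)F)[O:6][C@@H:9]1c1ncco1`. As drawn, from left to right, this step is a 1,3-dipolar cycloaddition of a nitrile imine to a carbonyl group. The first reactant is an open chain of three heavy atoms with a substituent at each end. A methyl group stands on N3, which carries a negative formal charge. N3 is bonded to N4, which carries a positive formal charge, and N4 is joined by a triple bond to C8. The trifluoromethyl group stands on C8. The second reactant is an aldehyde: C9 bears one hydrogen, is joined by a double bond to O6, and is attached to an oxazole ring at the ring carbon lying between the ring oxygen and the ring nitrogen. Two bonds form: C8-O6 joins the carbon of the first reactant to the aldehyde oxygen, and N3-C9 joins the methylated nitrogen to the aldehyde carbon. No connection between the reacting atoms is lost. C8-N4 drops to a double bond, and O6-C9 drops to a single bond. The product is a neutral five-membered ring of N3, N4, C8, O6 and C9, with neither formal charge left. In it C9 carries hydrogen, the oxazole ring, O6 and N3, and is drawn with one defined configuration. The zero of every barrier is the separated molecules; nothing was optimised in a solvent model: the gas-phase geometries are kept, and the energy in such a model is computed on them as they are; the barriers told here are electronic energies, all at B3LYP-D3(BJ)/def2-SVP. For this step a barrier of 2.0 kcal/mol in the gas phase stands beside one of 4.8 kcal/mol in a conductor-like polarizable continuum model of acetonitrile, and the shift is +2.8 kcal/mol. Across the 54 steps counted in this class, the same change of medium shifts the barrier by +2.9 kcal/mol in the median, and by +1.8 kcal/mol to +4.0 kcal/mol in eight of ten; this step belongs to those counted and lies within that span. Turning to a further step of this class, add 2.9 kcal/mol to the value in the gas phase, and the result estimates that step's barrier in the conductor-like model of acetonitrile; the margin that goes with the estimate is 1.1 kcal/mol (so far does the span reach from its median); what the margin covers is the shift's spread among the counted steps, not a model's error. On the present step 2.0 kcal/mol plus 2.9 kcal/mol comes out at 4.9 kcal/mol, while the conductor-like model of acetonitrile gives 4.8 kcal/mol; the two lie 0.1 kcal/mol apart, inside the margin; the barrier in the gas phase, left as it is, lies 2.8 kcal/mol from the value computed in the conductor-like model of acetonitrile.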